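We begin at the reactant end of the path and write the whole step on the board: `c1ccc(C[NH2+:8][BH3-:5])cc1.C[N:1]=[CH2:9]>>c1ccc(C[NH:8][BH2:5])cc1.C[NH:1][CH3:9]`. The two partners are `[BH3-][NH2+]Cc1ccccc1` and `C=NC`. The step drawn here, read from left to right, is a transfer of two hydrogens from an amine borane to an imine.

Let us read the labels with care. In `[BH3-:5][NH2+:8]Cc1ccccc1`, N8 carries a benzyl group, B5 and two hydrogens, and H8 is our name for the one of those two that moves. B5 carries three hydrogens, and H5 is our name for the one of those that moves. As drawn, N8 bears a formal positive charge and B5 a formal negative charge. In `[CH2:9]=[N:1]C`, N1 carries a methyl group and is doubly bonded to C9, a methylene end.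

Now we compare the two sides of the arrow. H8 moves from N8 to N1, and H5 moves from B5 to C9. So two bonds form, H8-N1 and H5-C9, and two break, H8-N8 and B5-H5. C9-N1 drops to a single bond. N8 stays joined to B5 on both sides, and both atoms are formally neutral in `[BH2:5][NH:8]Cc1ccccc1`. In `C[NH:1][CH3:9]`, N1 holds the former H8 and C9 holds the former H5.

Before we put numbers on the board, we note that unless something else is named, barriers are counted from the complex of the two partners and given in electronic energy, in the gas phase, at B3LYP-D3(BJ)/def2-SVP. We note too that bond orders are Wiberg bond orders in the IAO basis and charges are IAO charges.

We look at the two travelling hydrogens, H8 and H5, and at the four bonds that involve them. At 5% of the stretch of the path in which the bonds change, the electronic energy at B3LYP-D3(BJ)/def2-SVP in the gas phase is 11.9 kcal/mol above the complex of the two partners, with H8-N1 at 1.68 Å (bond order 0.14), H5-C9 at 1.98 Å (0.07), H8-N8 at 1.05 Å (0.75), B5-H5 at 1.23 Å (0.89).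

Where does the transition state lie? The transition state comes at 38% of the stretch of the path in which the bonds change. The calculation finds a 19.6 kcal/mol barrier in electronic energy above the complex of the two partners at B3LYP-D3(BJ)/def2-SVP in the gas phase. Right beside it we write a 24.5 kcal/mol barrier in electronic energy above the complex of the two partners at ωB97M-V/def2-TZVP//B3LYP-D3(BJ)/def2-SVP in the gas phase.

How far have the bond changes come at this saddle point? Judged by how far the bond changes have come at the transition state, 38% on average (under 40% early, over 60% late), the transition state is early; the per cent of the stretch says where it lies on the way, which is another measure.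

Do the two new bonds change together or one after the other? Along the path H8-N1 and H5-C9 change together. The path has a single stage.

How does H5-C9 stand against H8-N1 at the transition state? At the transition state, H5-C9 and H8-N1 are about equally far along.

And how does H8-N8 stand against H8-N1 there? At the transition state, H8-N8 and H8-N1 are about equally far along.

We turn now to the two bonds that break, H8-N8 and B5-H5, and read them beside the new bonds H8-N1 and H5-C9. At 72% of the stretch of the path in which the bonds change, the electronic energy at B3LYP-D3(BJ)/def2-SVP in the gas phase is 5.0 kcal/mol below the complex of the two partners, with H8-N1 at 1.02 Å (bond order 0.83), H5-C9 at 1.13 Å (0.83), H8-N8 at 1.79 Å (0.08), B5-H5 at 1.77 Å (0.12).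

From the point at 72% of that stretch the energy has 17.4 kcal/mol yet to fall to the minimum at the product end of the path. The calculation gives a reaction energy that comes to -22.4 kcal/mol in electronic energy between the minima at the two ends of the path at B3LYP-D3(BJ)/def2-SVP in the gas phase.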